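A: On seeing `O=C1CCCN1`, the forecaster thought of a removal of two hydrogen atoms in one act. Here is the labelled step: `O=[C:5]1[NH:2][CH2:7]C[CH2:3]1>>[H][H].[O-][C:5]1=[CH:3]C[CH:7]=[NH+:2]1`.

B: Read me the drawing before any expectation.

A: H3 sits on C3, the carbon next to the carbonyl carbon C5. H7 sits on C7, the carbon next to the ring nitrogen N2. C3-H3 breaks, C7-H7 breaks, and H3-H7 forms. As drawn, the ring that remains, `[O-]C1=CCC=[NH+]1`, carries a negative oxygen and a positive nitrogen.

B: What did the forecaster make of the cost?

A: The forecaster reasoned that two strong bonds to hydrogen would have to be given up before the new bond between the hydrogens could pay anything back. It reasoned that the charge-separated product would be unfavourable as well. The forecaster concluded that the reaction should be strongly uphill and that the barrier should be very high.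

B: And the look of the saddle point?

A: The forecaster inferred that the transition state should resemble the product. It expected C7-H7 to be stretched a good way beyond its starting length. It expected the two hydrogens to stand only slightly further apart than in the free molecule.

B: Then the geometry. Where do the bonds to hydrogen start?

A: The calculation gives C7-H7 measuring 1.11 Å at the reactant end of the path and C3-H3 measuring 1.10 Å.

B: And at the top?

A: There the calculation finds lengths of 0.90 Å for H3-H7 and 1.80 Å for C7-H7 and 1.72 Å for C3-H3 at the transition state. For the pair of hydrogens the end point is H3-H7 measuring 0.77 Å at the product end of the path.

B: Are the two bonds to carbon alike in length at that point?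

A: By the calculation, C7-H7 at the transition state, 1.80 Å, is longer than C3-H3, 1.72 Å.

B: Lengths are one gauge. What about bond orders?

A: A convention to begin with: by bond order is meant the Wiberg bond order in the IAO basis, by charge the IAO charge, at B3LYP-D3(BJ)/def2-SVP. On that gauge, the bond order of C7-H7 at the transition state, 0.26, and that of C3-H3, 0.28, are about the same. The pair of hydrogens shows an H3-H7 bond order of 0.63 at the transition state.

B: How far along is the whole event?

A: According to the calculation, the three forming and breaking bonds have made 69% of their change in bond order on average. As for the course of the path, the path has a single stage, and along the path C7-H7 and C3-H3 change together.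

B: Does the amide unit take part?

A: The calculation gives a C7-N2 bond order of 1.40 at the transition state and a C5-C3 bond order of 1.21.

B: Do the hydrogens differ in charge?

A: At the start the calculation puts 0.11 e on H7 at the reactant end of the path and 0.14 e on H3. At the saddle point it puts -0.07 e on H7 at the transition state and 0.05 e on H3.

B: Now the energies. How are they counted?

A: For what comes next, barriers are counted from the minimum at the reactant end of the path; unless something else is named they are given in electronic energy, in the gas phase, at ωB97M-V/def2-TZVP//B3LYP-D3(BJ)/def2-SVP. The calculation gives a reaction energy of 69.1 kcal/mol in electronic energy between the minima at the two ends of the path at ωB97M-V/def2-TZVP//B3LYP-D3(BJ)/def2-SVP in the gas phase.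

B: And the height of the saddle point?

A: In the calculation, the same saddle point gives a barrier in electronic energy above the minimum at the reactant end of the path in the gas phase of 80.5 kcal/mol at B3LYP-D3(BJ)/def2-SVP, 86.0 kcal/mol at M06-2X/def2-TZVP and 85.6 kcal/mol at ωB97M-V/def2-TZVP.

B: Go through the guesses one by one. The barrier?

A: On the height: the blind forecast of 75.0 kcal/mol for the barrier in electronic energy above the minimum at the reactant end of the path at ωB97M-V/def2-TZVP//B3LYP-D3(BJ)/def2-SVP in the gas phase came out 10.6 kcal/mol too low.

B: The position of the transition state?

A: On that point, the blind forecast that the transition state would be late holds: this is a late transition state.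

B: The distance between the hydrogens?

A: There, the blind forecast of 0.92 Å for H3-H7 at the transition state came out 0.02 Å too long, which counts as a hit.

B: And the bond at C7?

A: For that bond, the forecast of 1.55 Å for C7-H7 came out 0.25 Å too short.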